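`COc1cccc(-c2ccc[c:2]([N:6]=[N+:5]=[N-:8])[n:9]2)c1`

Azide on C2, ring nitrogen N9 right beside it, and on the other side of N9 a ring carbon that carries an aryl group: `COc1cccc(-c2ccc[c:2]([N:6]=[N+:5]=[N-:8])[n:9]2)c1>>COc1cccc(-c2ccc[c:2]3[n:6][n:5][n:8][n:9]23)c1`. The step drawn here, read from left to right, is an azide-tetrazole ring closure.

Left side to begin with. The molecule is a pyridine with two substituents, one on each carbon flanking the ring nitrogen N9. C2 holds the azide, a chain of three nitrogens: N6 is bonded to C2, N5 is the middle atom with a formal plus charge, and N8 is the end atom with a formal minus charge. The other flanking carbon holds a phenyl ring, joined by a single bond, with a methoxy group meta to that link. N8 has one neighbour here, and N9 has two.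

Right side: one molecule again, an isomer of the left one. It is bicyclic, with the six-membered ring fused to a new five-membered ring made of C2, N6, N5, N8 and N9, so four nitrogens and one carbon. C2 and N9 are the two shared atoms, and all three bonds at N9 are ring bonds. No atom on this side carries a formal charge.

What changes in the drawing: N9-N8 forms, the one new bond, and closes the five-membered ring. Nothing is drawn as broken. C2-N6 is single on the left and gains double-bond character on the right.

Only the level of the energy changes: the geometries are those of B3LYP-D3(BJ)/def2-SVP; all energies are electronic energies in the gas phase; a reaction energy is the difference between the reactant and the product, each at its lowest located minimum. The reaction energy of this step is 2.8 kcal/mol at B3LYP-D3(BJ)/def2-SVP, -3.0 kcal/mol at ωB97M-V/def2-TZVP: a shift of -5.8 kcal/mol; the reaction energy's sign turns between the two levels. In this class, with 401 steps counted, the median shift is -5.7 kcal/mol, with eight of ten between -6.2 kcal/mol and -5.1 kcal/mol; this step is among those counted and lies inside that span. For a further step of this class, take 5.7 kcal/mol off its reaction energy at B3LYP-D3(BJ)/def2-SVP to estimate the one at ωB97M-V/def2-TZVP; the margin is 0.6 kcal/mol, as far as that span reaches from the median; what the margin covers is the shift's spread among the counted steps, not the error of either level. On this step: 2.8 kcal/mol less 5.7 kcal/mol gives -2.9 kcal/mol; at ωB97M-V/def2-TZVP the calculation gives -3.0 kcal/mol, a gap of 0.1 kcal/mol, inside the margin.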